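The reactant `C[C:2]1=[CH:1]C[N:9](C)[CH:8]=N1` is a six-membered ring. C2 bears a methyl group, is double-bonded to C1 and is singly bonded to a ring nitrogen, which in turn is double-bonded to C8. C8 carries one hydrogen and is singly bonded to N9. N9 bears a methyl group and is joined through a methylene carbon to C1, which carries one hydrogen. The product `C[C:2]1([CH:1]2C[N:9]2C)N=[CH:8]1` holds two three-membered rings joined by the bond between C2 and C1. One ring contains C2, C8 and the unlabelled nitrogen, with the carbon-nitrogen double bond kept in it. The other ring contains C1, N9 and the methylene carbon. Setting the two drawings side by side gives the list of changes. C2-C8 forms. N9-C1 forms. N9-C8 breaks. C2-C1 drops to a single bond. The four reacting atoms C1, C2, C8 and N9 make up a ring of four atoms at the saddle point.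

From the structures alone, the forecaster reasoned that C2 would push onto C8 while N9 would be expelled and would capture C1. The forecaster judged that the product should lie high above the reactant, since two small rings would have to be built from one relaxed ring. It reasoned that the two methyl groups could help only slightly against that cost. A high barrier was therefore expected. The forecaster thought that the unlabelled nitrogen would go on supporting C8 and that this would ease the loss of the bond to N9. The breaking bond was therefore expected to be well stretched at the saddle point, and the new carbon-carbon bond was expected to be somewhat longer still. By change in bond order, the forecaster expected the breaking bond to be further along than the forming carbon-carbon bond.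

What does the geometry of the saddle point show? The carbon-carbon contact comes out with C2-C8 measuring 1.54 Å at the transition state. On this length: the forecast of 2.10 Å for C2-C8 came out 0.56 Å too long. For the two distances from nitrogen, N9-C1 at the transition state, 2.05 Å, and N9-C8, 2.06 Å, are about the same. On the breaking bond: the blind forecast of 2.00 Å for N9-C8 at the transition state came out 0.06 Å too short, which counts as a hit.

Lengths of forming and breaking bonds are hard to set against each other, and bond orders serve for that; the charges are IAO charges and the bond orders are of Wiberg's kind, in the IAO basis, at B3LYP-D3(BJ)/def2-SVP on the data set's geometries. The calculation gives a C2-C8 bond order of 0.75 at the transition state and an N9-C8 bond order of 0.40. On how far each has come: C2-C8 has made 77% of its change in bond order, and N9-C8 has made 68% of its change in bond order. On these two bonds: the blind forecast that N9-C8 would be further along than C2-C8 at the transition state is one that the numbers lean against: they put C2-C8 ahead, though not by enough on every measure for a firm call. The second new bond is another matter: N9-C1 has made 35% of its change in bond order at the transition state. Accordingly, at the transition state, C2-C8 is further along than N9-C1, and at the transition state, N9-C8 is further along than N9-C1. The former double bond shows a C2-C1 bond order of 1.31 at the transition state. Over the whole set, on average the three forming and breaking bonds stand at 60% of their change in bond order, and the saddle point is late.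

How high does this saddle point stand? For what comes next, energies are given in electronic energy at B3LYP-D3/TZVP in the gas phase, unless something else is named, and a barrier is counted from the reactant as the data set optimised it on its own. The RGD1 data set gives the energies, at B3LYP-D3/TZVP; ours, on the set's geometries, are the bond orders and charges, at B3LYP-D3(BJ)/def2-SVP; the set assigned the saddle point to this reaction with a trained classifier, and it reports no path followed from it at a DFT level. The calculation gives a barrier of 116.4 kcal/mol in electronic energy at B3LYP-D3/TZVP in the gas phase (above the reactant as the data set optimised it on its own). On this height: the blind forecast of 58.0 kcal/mol for the barrier in electronic energy at B3LYP-D3/TZVP in the gas phase (above the reactant as the data set optimised it on its own) came out 58.4 kcal/mol too low. For the two sides, the calculation gives a reaction energy of 62.7 kcal/mol in electronic energy at B3LYP-D3/TZVP in the gas phase (between the molecules of the two sides, each as the data set optimised it on its own). For the way back from the two small rings to the six-membered ring, it gives a reverse barrier of 53.6 kcal/mol in electronic energy at B3LYP-D3/TZVP in the gas phase (above the product as the data set optimised it on its own).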